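`Oc1c[nH][n:9][cH:5]1`

Look at the two bonds that carry this step: C5-H5 breaks and N9-H5 forms. That is the entire list. In the starting ring `Oc1c[nH][n:9][cH:5]1` the hydrogen H5 sits on carbon C5, and C5 is bonded directly to nitrogen N9, the ring nitrogen that has no hydrogen of its own. What does the hydrogen have to do? It leaves the carbon and lands on the atom next door. In the product `Oc1[cH+][nH][nH:9][c-:5]1` both ring nitrogens bear a hydrogen, C5 is drawn with a negative formal charge, and the other ring carbon that keeps its hydrogen is drawn with a positive one. The hydroxyl group stays where it was.

Now picture the saddle point. Which atoms take part? Only H5, C5 and N9, and at the saddle point these reacting atoms form a ring of three atoms.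

You now have two things to ask. How high is the climb to that saddle point? And how much does the answer move when the same structures are handed to another level of theory? Before any value, fix the convention: unless something else is named, an energy here is an electronic energy at B3LYP-D3(BJ)/def2-SVP in the gas phase, and a barrier is counted from the minimum at the reactant end of the path.

Start with the level that found the geometries. There the calculation gives an 82.0 kcal/mol barrier in electronic energy above the minimum at the reactant end of the path at B3LYP-D3(BJ)/def2-SVP in the gas phase. Where does the path end? For the product side the calculation gives a reaction energy of 48.9 kcal/mol in electronic energy between the minima at the two ends of the path at B3LYP-D3(BJ)/def2-SVP in the gas phase.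

Next, keep the functional and the basis set and leave out the dispersion term. The calculation gives an 82.0 kcal/mol barrier in electronic energy above the minimum at the reactant end of the path at B3LYP/def2-SVP//B3LYP-D3(BJ)/def2-SVP in the gas phase. Against the geometry's own level, going from B3LYP-D3(BJ)/def2-SVP to B3LYP/def2-SVP//B3LYP-D3(BJ)/def2-SVP, in electronic energy in the gas phase, moves the barrier, counted from the minimum at the reactant end of the path, by 0.0 kcal/mol, which counts as about the same. For the reaction energy it gives a reaction energy of 48.9 kcal/mol in electronic energy between the minima at the two ends of the path at B3LYP/def2-SVP//B3LYP-D3(BJ)/def2-SVP in the gas phase.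

Then change both the functional and the basis set. What comes out? The calculation gives an 80.9 kcal/mol barrier in electronic energy above the minimum at the reactant end of the path at M06-2X/def2-TZVP//B3LYP-D3(BJ)/def2-SVP in the gas phase. The product end comes with a reaction energy of 48.5 kcal/mol in electronic energy between the minima at the two ends of the path at M06-2X/def2-TZVP//B3LYP-D3(BJ)/def2-SVP in the gas phase. As for the barrier against the geometry's own level, going from B3LYP-D3(BJ)/def2-SVP to M06-2X/def2-TZVP//B3LYP-D3(BJ)/def2-SVP, in electronic energy in the gas phase, lowers the barrier, counted from the minimum at the reactant end of the path, by 1.1 kcal/mol.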